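The forecaster could see the two drawn structures, the list of bonds that change, and the method to be used; no computed length, energy or bond order was available to it. The reactant `C/[CH:7]=[C:4](\C)N[NH:6][CH:3]=O` carries a formyl group, whose carbon is C3, on the nitrogen N6. N6 is joined through a second nitrogen to C4, and C4 is drawn with a double bond to C7. In the product `C[CH:7]([CH:3]=O)[C:4]1(C)N[NH:6]1` the formyl carbon stands on C7, and N6, the second nitrogen and C4 make up a three-membered ring. Reading one structure against the other, C3-C7 forms, N6-C4 forms and N6-C3 breaks, while C4-C7 drops to a single bond. The four reacting atoms N6, C3, C7 and C4 close a ring of four atoms at the transition state.

From these structures the forecaster reasoned toward a costly saddle point. It reasoned that the formamide-type bond from N6 to the carbonyl carbon would be strong and reluctant to give way. The small ring with two nitrogens was thought to be a product of high energy. The forecaster argued that donation from the amino nitrogen into the alkene could help C7 attack the formyl carbon, but that this help should fail to repay the cost of giving up the alkene and the amide conjugation. The forecaster concluded that the step should be endothermic, and that the transition state should therefore be late. At such a saddle point it expected the breaking bond at N6 to be stretched a long way and the new ring bond to C4 to be already drawn in. The barrier was expected to lie in the range of a thermally inaccessible rearrangement.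

The geometry comes before the energy. The optimised saddle point is characterised by a single imaginary frequency of 615i cm-1. On the ring-closing side, the calculation finds an N6-C4 distance of 1.76 Å at the transition state, set against an N6-C4 distance of 1.45 Å at the product end of the path. For this closing contact, the blind forecast of 1.85 Å for N6-C4 at the transition state came out 0.09 Å too long, which counts as a hit. The bond between N6 and the formyl carbon starts from an N6-C3 distance of 1.37 Å at the reactant end of the path, and the saddle point has an N6-C3 distance of 1.57 Å at the transition state. The forecast of 2.05 Å for N6-C3 came out 0.48 Å too long. The third changing bond shows a C3-C7 distance of 1.85 Å.

How far has each bond come? A convention is needed here: by bond order is meant the Wiberg bond order in the IAO basis, by charge the IAO charge, at B3LYP-D3(BJ)/def2-SVP. In these terms, C3-C7 has covered 59% of the way to its product bond order at the transition state, and N6-C4 has covered 48% of the way to its product bond order. For the breaking bond, N6-C3 has covered 36% of the way to its product bond order. The former double bond is left with a bond order of 1.19 for C4-C7. On average the three forming and breaking bonds stand at 48% of their change in bond order. On the position of the saddle point along the path, the blind forecast that the transition state would be late does not hold: the transition state is central.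

The energy remains, and its convention is stated once: unless something else is named, an energy here is an electronic energy at ωB97M-V/def2-TZVP on geometries from B3LYP-D3(BJ)/def2-SVP in the gas phase, and a barrier is counted from the minimum at the reactant end of the path. Between reactant and product the computation yields a reaction energy of 16.4 kcal/mol in electronic energy between the minima at the two ends of the path at ωB97M-V/def2-TZVP//B3LYP-D3(BJ)/def2-SVP in the gas phase. The climb to the saddle point comes out as a barrier of 67.0 kcal/mol in electronic energy above the minimum at the reactant end of the path at ωB97M-V/def2-TZVP//B3LYP-D3(BJ)/def2-SVP in the gas phase. Regarding that height, the blind forecast of 52.0 kcal/mol for the barrier in electronic energy above the minimum at the reactant end of the path at ωB97M-V/def2-TZVP//B3LYP-D3(BJ)/def2-SVP in the gas phase came out 15.0 kcal/mol too low.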